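How high is the barrier in each of these two molecules? We turn to the board and draw `[cH:1]1ccc[c:7]([F:5])[c:9]1-[c:4]1[c:2]2n(n[c:6]1[O:3]Cc1n(ncn1)C)c(-c1ccoc1)nn[cH:8]2`, case A, and then `[cH:14]1[c:18](-[c:16]2[c:12](n(c(n3[c:15]2cccc3)=O)CCCCN2CC=C(c3c4cc(ccc4[nH]c3)F)CC2)=[O:11])[c:13](ccc1)[F:17]`, case B. Each shows a turn around the bond linking two aromatic rings, through the flat form. In both drawings a benzene ring carrying one fluorine hangs from a fused pair of aromatic rings, and we put our finger on the bond joining the two parts. OrbMol v2 (a neural network potential) yielded both energies and geometries. Now we look at what differs at the moving part. In case A, C4 sits in the five-membered ring of a five-six fused pair, and that five-membered ring holds two nitrogens, one of them shared with its six-membered partner. In case B, C16 sits in a six-membered ring of a six-six fused pair, and that ring holds two nitrogens and two carbonyl groups. The molecules differ in more than the groups beside the axis. Case A carries a furan ring on its six-membered ring and a methyl triazole on the arm behind its ether oxygen, while case B carries a butyl chain from a ring nitrogen out to a fluoroindole on a six-membered nitrogen ring.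

We begin with case A and label the four neighbouring atoms around the bond C4-C9. Around C4-C9 of case A, C7 bears a fluorine, C1 bears a hydrogen, C6 bears an ether oxygen and C2 belongs to a fused ring. At the top of the barrier C6 of case A faces C1 and C2 faces C7. The twist of one ring against the other of case A moves from about 40° through 1° at the top of the barrier to about 40°. On the edge where C6 of case A faces C1, the closest contact at the top of the barrier is O3···H1 at 2.06 Å. On the edge where C2 of case A faces C7, the closest contact at the top of the barrier is H8···F5 at 2.01 Å. The scale is gas-phase electronic energy, from the starting form. We write down a climb of 4.8 kcal/mol to the saddle point for case A. One starting conformer of each molecule was followed. End minus start of case A is 0.7 kcal/mol, too little to call one the lower.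

We move across the board to case B and label the bond C16-C18 in the same way. Next to the axis of case B, C13 bears a fluorine, C14 bears a hydrogen, C15 belongs to a fused ring and C12 bears a carbonyl oxygen. In the flat form of case B C13 lines up with C12, and C14 with C15. In the starting form the angle between the two ring planes of case B is about 70°, at the top of the barrier 4°, in the final form about 70°. Where C13 of case B passes C12, F17···O11 closes to 2.45 Å at the top of the barrier. Here we find a saddle point 22.8 kcal/mol above the start for case B. The end of case B lies at 0.1 kcal/mol against the start, which counts as level. Each molecule has one located saddle point here, and more may exist. Before we finish, we note on the board where these energies come from. The potential imitates ωB97M-V in def2-TZVPD. We now put the two barriers next to each other. Case B has the higher barrier, 18.0 kcal/mol above that of case A.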